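Before any calculation, the forecaster saw the structures, the bonds that change, the level and the medium. It saw no number of the calculation: no energy, no length and no bond order.

The step as drawn is `O=[c:4]1[o:8][c:2](-c2ccc(-c3cccnc3)o2)[n:7][s:3]1>>O=[C:4]=[O:8].c1cncc(-c2ccc([C:2]#[N+:7][S-:3])o2)c1`. On the left stands a five-membered ring of C4, O8, C2, N7 and S3. C4 carries a second oxygen outside the ring, and C2 carries a furan ring, which in turn bears a pyridine ring. On the right, C4 and O8 have departed with that outer oxygen as carbon dioxide, while C2, N7 and S3 remain as an open chain on the furan. C2-N7 is drawn there as a triple bond, with the formal positive charge on N7 and the formal negative charge on S3. Two bonds break, C2-O8 and S3-C4, and no bond forms between separate fragments.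

The step drawn here, read from left to right, is a loss of carbon dioxide from a 1,3,4-oxathiazol-2-one to a nitrile sulfide.

The forecaster reasoned that the furan at C2 would carry some of the positive charge building on nitrogen as the carbon-oxygen bond stretched. It expected this help to be moderate. The forecaster thought the main cost would lie elsewhere, in giving up the stabilisation of the ring and in creating a dipole of high energy. The forecaster concluded that these costs would fix the barrier in electronic energy.

The forecaster argued that the nitrogen lone pair would push the oxygen away from C2. It expected a strong stretch of C2-O8 at the transition state. The forecaster judged S3-C4 to be the softer bond and the longer one in the reactant, and it expected a stretch carrying that bond out to a distance beyond C2-O8. The forecaster reasoned that the two ends of the path would lie close in electronic energy, with a climb in either direction. It concluded that the transition state would sit midway along the path and be central.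

The questions now come in turn: the geometry, the bonds, and then the energy. The calculation locates a transition state with a single imaginary frequency of 443i cm-1, and the path has a single stage.

The carbon-oxygen bond of the ring comes up for inspection here. The optimised structures have C2-O8 measuring 1.37 Å at the reactant end of the path and C2-O8 measuring 2.03 Å at the transition state. The forecast of 1.95 Å for C2-O8 was 0.08 Å too short, which counts as a hit.

The sulfur side of the ring is next. The same two structures contain S3-C4 measuring 1.79 Å at the reactant end of the path and S3-C4 measuring 2.22 Å at the transition state. The forecast of 2.35 Å for S3-C4 was 0.13 Å too long, which counts as a hit.

Electron distribution and bonding can now be read from the same structures. By bond order is meant the Wiberg bond order in the IAO basis, by charge the IAO charge, at B3LYP-D3(BJ)/def2-SVP. The calculation pairs a charge of 0.35 e on S3 at the reactant end of the path with a charge of 0.10 e on S3 at the transition state. Beside these stand a charge of 0.37 e on C4 at the reactant end of the path and a charge of 0.52 e on C4 at the transition state. For the oxygen in the ring, the two values are a charge of -0.30 e on O8 at the reactant end of the path and a charge of -0.42 e on O8 at the transition state. The carbon bearing the furan has a charge of 0.30 e on C2 at the reactant end of the path and a charge of 0.28 e on C2 at the transition state.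

Across the two breaking bonds, the bond order of S3-C4 at the transition state, 0.51, is larger than that of C2-O8, 0.28. Of the bonds that remain in the products, the structure carries C2-N7 with a bond order of 2.20 at the transition state and C4-O8 with a bond order of 1.55. On the motion itself, of the stretching of the two breaking bonds in the imaginary mode, C2-O8 makes up 59%.

Counted along the path, C2-O8 has made 73% of its change in bond order at the transition state, and S3-C4 has made 51% of its change in bond order. At the transition state, C2-O8 is further along than S3-C4. On average the two breaking bonds stand at 62% of their change in bond order at the transition state. The blind forecast that the transition state would be central does not hold: the transition state is late.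

The energy remains. Energies are given in electronic energy at ωB97M-V/def2-TZVP//B3LYP-D3(BJ)/def2-SVP in the gas phase, unless something else is named, and a barrier is counted from the minimum at the reactant end of the path. For the step as a whole, the calculation arrives at a reaction energy in electronic energy between the minima at the two ends of the path at ωB97M-V/def2-TZVP//B3LYP-D3(BJ)/def2-SVP in the gas phase that comes to 18.0 kcal/mol. At this level, the step is more uphill than the forecaster expected when it placed the two ends close in energy. The climb is the final quantity, with a barrier in electronic energy above the minimum at the reactant end of the path at ωB97M-V/def2-TZVP//B3LYP-D3(BJ)/def2-SVP in the gas phase that comes to 43.7 kcal/mol. The blind forecast of 32.0 kcal/mol for the barrier in electronic energy above the minimum at the reactant end of the path at ωB97M-V/def2-TZVP//B3LYP-D3(BJ)/def2-SVP in the gas phase was 11.7 kcal/mol too low.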